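In `CC(=O)/[CH:2]=[N+:7](\C)[CH2-:8].CC(=O)O[CH:3]=[CH2:9]>>CC(=O)O[C@@H:3]1[CH2:8][N:7](C)[C@@H:2](C(C)=O)[CH2:9]1`, the left partner carries an acetyl group on C2 and a methyl group on N7, the atom with the formal positive charge. C8, the atom with the formal negative charge, is a methylene end. C2, N7 and C8 form a three-atom chain with N7 in the middle. The right partner is an alkene: C3 bears the acetoxy group through its oxygen, and C9 is a methylene end. Two bonds form, C2-C9 and C8-C3, and C9-C3 and C2-N7 each drop to a single bond. The product is a five-membered ring of C2, C9, C3, C8 and N7, in which C9 lies between the carbon with the acetyl group and the carbon with the acetoxy group. As drawn, from left to right, this step is a 1,3-dipolar cycloaddition of an azomethine ylide to an alkene.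

The saddle point and the minima on both sides were optimised at B3LYP-D3(BJ)/def2-SVP, and the transition state found there is exo, with the carbonyl of the acetyl group on C2 s-cis to the reacting C2-N7 double bond. Every other level below is a single point on those optimised structures. How high does this saddle point stand above the separated molecules at the level of its own geometry? How high does it stand above the complex of the two partners? And what do the other levels give?

Unless something else is named, barriers are counted from the separated molecules and given in electronic energy, in the gas phase, at B3LYP-D3(BJ)/def2-SVP. The calculation gives a barrier of 0.4 kcal/mol at B3LYP-D3(BJ)/def2-SVP in the gas phase, in electronic energy, above the separated molecules. The second starting point yields a barrier of 8.0 kcal/mol at B3LYP-D3(BJ)/def2-SVP in the gas phase, in electronic energy, above the complex of the two partners. Counted from the complex of the two partners the barrier in electronic energy at B3LYP-D3(BJ)/def2-SVP in the gas phase is 7.6 kcal/mol higher than counted from the separated molecules. One caution: in a basis of this size each partner borrows the other's basis functions once the two are close, which lowers the complex and the transition state by a few kcal/mol against the separated molecules (basis-set superposition). The whole step comes with a -53.6 kcal/mol reaction energy at B3LYP-D3(BJ)/def2-SVP in the gas phase, in electronic energy, between the separate, relaxed molecules of the two sides.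

Now the single points. The saddle point comes out next with a barrier of 2.2 kcal/mol at M06-2X/6-311+G(d,p)//B3LYP-D3(BJ)/def2-SVP in the gas phase, in electronic energy, above the separated molecules. In electronic energy in the gas phase, the change from B3LYP-D3(BJ)/def2-SVP to M06-2X/6-311+G(d,p)//B3LYP-D3(BJ)/def2-SVP raises the barrier, counted from the separated molecules, by 1.8 kcal/mol. For the whole step, the same calculation has a -59.5 kcal/mol reaction energy at M06-2X/6-311+G(d,p)//B3LYP-D3(BJ)/def2-SVP in the gas phase, in electronic energy, between the separate, relaxed molecules of the two sides. The remaining level supplies a barrier of 2.1 kcal/mol at ωB97X-D/def2-SVP//B3LYP-D3(BJ)/def2-SVP in the gas phase, in electronic energy, above the separated molecules. In electronic energy in the gas phase, the change from B3LYP-D3(BJ)/def2-SVP to ωB97X-D/def2-SVP//B3LYP-D3(BJ)/def2-SVP raises the barrier, counted from the separated molecules, by 1.7 kcal/mol. The whole step there carries a -64.9 kcal/mol reaction energy at ωB97X-D/def2-SVP//B3LYP-D3(BJ)/def2-SVP in the gas phase, in electronic energy, between the separate, relaxed molecules of the two sides.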